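In the step `N#CCC[C:1]1(CCC#N)[N:8]=[N:9][CH2:7][S:4]1>>N#CCC[C-:1](CCC#N)[S+:4]=[CH2:7].[N:8]#[N:9]`, which bonds between the labelled atoms change, and what does each reacting atom bear on either side of the arrow? As drawn, from left to right, this step is a loss of dinitrogen from a 2,5-dihydro-1,3,4-thiadiazole to a reactive thiocarbonyl ylide, which goes on to a thiirane in the Barton-Kellogg olefination.

C1 carries two identical chains, each made of two methylene groups capped by a cyano group, and C7 is a methylene carbon with two hydrogens. The reactant `N#CCC[C:1]1(CCC#N)[N:8]=[N:9][CH2:7][S:4]1` is a five-membered ring. Round it stand C1, N8, N9, C7 and S4, in that order, with S4 closing back onto C1. C1 has no hydrogen: its four bonds go to the two chains, to N8 and to S4. N8 and N9 are joined by a double bond, and the sulfur S4 stands between the carbons C1 and C7. The ring opens at two places: C7-N9 breaks and N8-C1 breaks. N8 and N9 leave as dinitrogen, `[N:8]#[N:9]`, in which N9-N8 rises to a triple bond. The other product, `[CH2:7]=[S+:4][C-:1](CCC#N)CCC#N`, is an open chain: C7-S4 rises to a double bond, S4 bears a formal positive charge, and C1, now with three bonds, bears a formal negative charge.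

In the steps of this class one molecule passes through the saddle point; either barrier is a height above the reactant at its lowest located minimum; energies, harmonic frequencies and geometries are from B3LYP-D3(BJ)/def2-SVP, gas phase. At absolute zero the vibrations still hold energy, the zero-point energy; its change up to the saddle point corrects the electronic barrier. This step shows 30.3 kcal/mol as electronic barrier and 27.4 kcal/mol with zero-point energy, hence a correction of -2.9 kcal/mol. Counted over 36 of the class's steps, the correction has a median of -2.5 kcal/mol; the middle four fifths reach from -2.8 kcal/mol to -2.3 kcal/mol; the step told here lies under that range. Expect a further step's barrier with zero-point energy to be its electronic barrier less 2.5 kcal/mol, with a margin of 0.3 kcal/mol, as in at least four of five counted steps of the class. Here: 27.8 kcal/mol with the median correction, 27.4 kcal/mol by the calculation: 0.4 kcal/mol apart, outside the margin.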